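Student: For `C1CC([C:1]#[N+:9][S-:6])C1.CS[CH:8]=[CH2:3]>>CS[C@@H:8]1[C:1](C2CCC2)=[N:9][S:6][CH2:3]1`, how high is the barrier, and what does the transition state look like?

Tutor: The forecaster's first thought on seeing these structures was that the chain C1, N9, S6 would act as a dipole, with C1 as its electrophilic carbon end and S6 as its soft, nucleophilic sulfur end.

The step drawn here, read from left to right, is a 1,3-dipolar cycloaddition of a nitrile sulfide to an alkene.

Partner A is `[S-:6][N+:9]#[C:1]C1CCC1`, which bears C1, S6 and N9, and partner B is `[CH2:3]=[CH:8]SC`, which bears C3 and C8. Let us read what is drawn. Partner A carries a cyclobutyl ring on C1, with a formal positive charge on N9 and a formal negative charge on S6. Partner B carries a methylthio group on C8, and C3 is its methylene end. The two new bonds are C1-C8 and S6-C3. The product `CS[C@H]1CSN=C1C1CCC1` holds a five-membered ring in which sulfur and nitrogen stand next to each other.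

The forecaster reasoned that the methylthio group was a donor. Its lone pair should polarize the double bond, which would make C3 the nucleophilic end and C8 the more electrophilic one. The forecaster judged the drawn pairing of C8 with C1 and of C3 with S6 to be the less electronically matched of the two orientations. It reasoned that this pairing also set the substituted carbon against the cyclobutyl-bearing end. The forecaster therefore expected a barrier somewhat above that of the plain alkene.

For the distances, the forecaster reasoned that sulfur was large and that its new bonds were long. The forecaster expected the S6-C3 distance at the transition state to exceed the C1-C8 distance. The forecaster concluded that a strongly exothermic ring closure and long forming bonds should make the transition state an early one.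

Now to the calculation. The path runs in one stage. Take the saddle point on that path and look at the carbon-carbon contact: the calculation finds C1-C8 measuring 2.22 Å at the transition state, and the forecast of 2.25 Å for C1-C8 is 0.03 Å longer than the calculated value and counts as a hit. The contact between sulfur and carbon comes next, with S6-C3 measuring 2.68 Å; the forecast of 2.55 Å for S6-C3 is 0.13 Å shorter than the calculated value and counts as a hit. The ring then closes with C1-C8 measuring 1.52 Å at the product end of the path and S6-C3 measuring 1.85 Å.

Distances need a companion measure of bonding. The charges are IAO charges and the bond orders are of Wiberg's kind, in the IAO basis, at B3LYP-D3(BJ)/def2-SVP. The two forming bonds show a bond order of 0.30 for C1-C8 at the transition state and a bond order of 0.30 for S6-C3. The two multiple bonds of the partners stand beside them, with a bond order of 2.17 for C1-N9 and a bond order of 1.60 for C8-C3. For the charge on sulfur, the path has -0.15 e on S6 at the reactant end of the path and then 0.00 e on S6 at the transition state. On average the two forming bonds stand at 30% of their change in bond order. S6-C3 and C1-C8 are about equally far along at the transition state.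

So where on the path does this saddle point lie? The blind forecast that the transition state would be early holds: this is an early transition state.

Now the energy. What follows is electronic energy with zero-point energy at ωB97M-V/def2-TZVP on geometries from B3LYP-D3(BJ)/def2-SVP in the gas phase wherever nothing else is named, with each barrier counted from the separated molecules. What does it cost to bring the two partners into this shape, and what comes back from their contact? The 16.4 kcal/mol of electronic energy to distort partner A, the 8.0 kcal/mol of electronic energy to distort partner B and the electronic interaction energy of -19.4 kcal/mol between them add up to the barrier of 5.0 kcal/mol in electronic energy above the separated molecules at B3LYP-D3(BJ)/def2-SVP in the gas phase. Between the partners, the electronic distortion energy of partner A at B3LYP-D3(BJ)/def2-SVP in the gas phase, 16.4 kcal/mol, is larger than that of partner B, 8.0 kcal/mol.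

What about a surrounding medium? With one continuum model, going from the gas phase to the SMD (solvation model based on density) continuum model of toluene at B3LYP-D3(BJ)/def2-SVP, in electronic energy, raises the barrier, counted from the separated molecules, by 2.9 kcal/mol. With the same model in the other medium, going from the gas phase to the SMD (solvation model based on density) continuum model of acetonitrile at B3LYP-D3(BJ)/def2-SVP, in electronic energy, raises the barrier, counted from the separated molecules, by 4.4 kcal/mol.

The step as drawn comes with a -46.0 kcal/mol reaction energy in electronic energy with zero-point energy between the separate, relaxed molecules of the two sides at ωB97M-V/def2-TZVP//B3LYP-D3(BJ)/def2-SVP in the gas phase.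

That leaves the height of the climb, your opening question, across several functionals. Keeping the structures of the saddle point and of the minima on both sides as B3LYP-D3(BJ)/def2-SVP gave them, the barrier in electronic energy with zero-point energy above the separated molecules in the gas phase is 5.7 kcal/mol at B3LYP-D3(BJ)/def2-SVP, 12.9 kcal/mol at M06-2X/def2-TZVP, 4.9 kcal/mol at PBE0-D3(BJ)/def2-SVP, 10.1 kcal/mol at ωB97X-D/def2-SVP and 11.0 kcal/mol at ωB97M-V/def2-TZVP. The blind forecast of 12.0 kcal/mol for the barrier in electronic energy with zero-point energy above the separated molecules at ωB97M-V/def2-TZVP//B3LYP-D3(BJ)/def2-SVP in the gas phase lies 1.0 kcal/mol over the calculated value and counts as a hit.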